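`CO[C:4]1=[CH:5][C:1](=O)[C@H:3]1C>>CO/[C:4]([CH:5]=[C:1]=O)=[CH:3]\C`

`C[C@H:3]1[C:1](=O)[CH:5]=[C:4]1Cl>>C/[CH:3]=[C:4](\Cl)[CH:5]=[C:1]=O`

The two reactions shown share their class: either one, taken from left to right as drawn, is an electrocyclic ring opening of a cyclobutenone to a vinylketene.

Both the methoxy member and the chloro member have on the left-hand side a four-membered ring of C1, C3, C4 and C5, with a carbonyl oxygen on C1, a methyl group on C3 and a double bond between C4 and C5. The right-hand side of each is an open chain, in which C1 and its oxygen close a ketene unit at one end. C1-C3 breaks. C1-C5 rises to a double bond, C4-C3 rises to a double bond, and C5-C4 drops to a single bond. The one group that is changed stands on C4: a methoxy group in the methoxy member, a chlorine atom in the chloro member. On each side this group sits on C4, itself an atom whose bonds change and the direct neighbour of C3, one end of the bond that breaks.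

Neither the level nor the medium changes: each number is a reaction energy at B3LYP-D3(BJ)/def2-SVP in the gas phase; the structures of reactants and products were optimised once, at B3LYP-D3(BJ)/def2-SVP, and their harmonic frequencies come from that level too; a difference of 1.0 kcal/mol or less is too close to call; above that, the lower reaction energy is the more negative or less positive one; both reaction energies are defined alike: the difference between the reactant and the product, each at its lowest located minimum, with the left-hand side subtracted; in the free energies the temperature is 298.15 K and each molecule is an ideal gas at 1 atm.

In electronic energy the methoxy member shows a reaction energy of 5.1 kcal/mol, the chloro member one of -4.3 kcal/mol, so that the chloro member lies 9.4 kcal/mol lower.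

The methoxy member has a reaction energy of 2.0 kcal/mol in free energy, the chloro member one of -6.5 kcal/mol; the two differ by 8.5 kcal/mol, with the chloro member the lower.

The difference, the chloro member's reaction energy less the methoxy member's, is itself a reaction energy: that of a formal exchange, the chloro member's reaction run forwards and the methoxy member's run backwards.

On going from electronic energy to free energy the reaction energy of the methoxy member shifts by -3.1 kcal/mol, the one of the chloro member by -2.2 kcal/mol; the difference reads -9.4 kcal/mol in electronic energy and -8.5 kcal/mol in free energy and so changes by 0.9 kcal/mol.

The count for this class covers 275 pairs built from 256 reactions: a pair's difference changes by a median of 0.5 kcal/mol, against 2.0 kcal/mol for a reaction energy alone, both as sizes; in eight pairs out of ten the change is 1.0 kcal/mol or less; of 198 pairs with a lower member in electronic energy, that member is still the lower in free energy in 188, the other one in none, and the call is too close in 10; that count includes this pair.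

On a further pair from this class, carry the difference in electronic energy over unchanged; eight times out of ten the difference in free energy lies within 1.0 kcal/mol of that; in 188 of the 198 ranked pairs the lower member stays the same; for a single reaction energy the median shift is 2.0 kcal/mol, two times the difference's 0.5 kcal/mol or more; what is measured is the change of the kind of energy, not the error of the harmonic treatment.

Held against that rule, this pair's difference changes by 0.9 kcal/mol, within the rule's 1.0 kcal/mol; the chloro member stays the lower member, in electronic energy and in free energy.

How often such an estimate holds was counted on some computed cases of the class; for further cases it may hold less often.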